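Look at the board with me: `C([CH:3]=[CH2:4])Oc1c(c(Br)cc[c:6]1)/C=N/c1cc2[nH]c([nH]c2cc1)=O>>[CH2:4]1[CH:3]COc2[c:6]1ccc(Br)c2/C=N/c1ccc2c([nH]c(=O)[nH]2)c1`. What sits on or next to the reacting atoms? C6 is a ring carbon with no hydrogen on it, and it is the radical centre of the reactant. One of its neighbours is the ring carbon that bears the oxygen of the allyl group; the other is a ring carbon with a hydrogen. The bromine stands on the ring carbon opposite C6, and the imine arm stands on the ring carbon next to the bromine. Now go along the allyl group from the oxygen: a methylene, then C3 with one hydrogen, then the terminal methylene C4, double-bonded to C3.

This is a six-membered ring closure by an aryl radical on an allyl group.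

Which bonds have to change? C4-C6 forms, and C4-C3 becomes a single bond. In the product, the radical centre is C3. What do you want to know next? How long is the forming bond at the saddle point, and how does the allyl double bond look there? The transition state has C4-C6 of length 2.31 Å at the saddle and C4-C3 at 1.34 Å at the transition state. For comparison, the allyl group of the reactant shows C4-C3 measuring 1.32 Å at the path's start. The new ring shows a C4-C6 distance of 1.51 Å at the path's end and C4-C3 at 1.48 Å at the product end.

So how high is the climb, and where does the step come out? Geometries and energies stem from a neural network potential named OrbMol v2. Now the energies: barriers start from the path's first minimum, as gas-phase electronic energy. The computation gives a barrier that comes to 7.9 kcal/mol. For the whole step, you get a reaction energy of -38.9 kcal/mol between the minima at either end. The barrier belongs to a single initial conformer. The potential aims to copy ωB97M-V/def2-TZVPD.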